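Which bonds have to be made and broken in `C/[N:1]=[CH:7]\N[CH:6](C)[CH:9](C)[NH2:3]>>C[NH:1][CH:7]1N[CH:6]1C.[H]/[N:3]=[CH:9]\C`, and how far is the barrier of this step corrected? This step is classed by the bonds that change in it: a carbon-carbon bond forms, a hydrogen-nitrogen bond forms, a carbon-carbon bond breaks, a hydrogen-nitrogen bond breaks, a carbon-nitrogen single bond becomes a double bond and a carbon-nitrogen double bond becomes a single bond; the other members are steps that start from one molecule, taken from two public data sets and computed anew, that share this pattern. The class takes in which changing bonds share an atom and leaves out all else in a structure; in size the members go up to 10 non-hydrogen atoms. C6-C7 and N1-H3 have to be made, and C6-C9 and N3-H3 have to be broken. The reactant `C/[N:1]=[CH:7]\N[CH:6](C)[CH:9](C)[NH2:3]` is a single open-chain molecule, and the step turns it into two molecules. In the reactant, N1 carries a methyl group and is joined by a double bond to C7. C7 bears one hydrogen and an unlabelled amine nitrogen, and that nitrogen, with one hydrogen of its own, links C7 to C6. C6 bears a hydrogen and a methyl group and is bonded to C9. C9 bears a hydrogen, a methyl group and N3, which is a primary amino group with H3 as one of its two hydrogens. In the same step C7-N1 drops to a single bond and C9-N3 rises to a double bond. The reacting atoms N1, C7, C6, C9, N3 and H3 form a ring of six atoms at the saddle point. One product, `C[NH:1][CH:7]1N[CH:6]1C`, holds a new three-membered ring of C6, C7 and the unlabelled nitrogen, and C7 now bears the methylamino group made up of N1 and the former H3. The other product, `[H]/[N:3]=[CH:9]\C`, is an imine in which N3 bears one hydrogen and C9 bears a hydrogen and a methyl group. One level throughout, B3LYP-D3(BJ)/def2-SVP, geometries and harmonic frequencies included; 298.15 K, an ideal gas at 1 atm; in this class one molecule passes through the saddle point; each barrier is taken from the minimum at the reactant end of the path. A Gibbs free energy of activation adds to the electronic barrier the changes in zero-point energy, thermal enthalpy and, times minus the temperature, entropy. This step's barrier goes from 80.0 kcal/mol in electronic energy to 75.4 kcal/mol in free energy: by -4.6 kcal/mol. Over 39 counted steps of the class: a median correction of -3.1 kcal/mol, -4.5 kcal/mol to -2.0 kcal/mol for four in five; this step's correction lies under that range. To estimate a further step of this class, take 3.1 kcal/mol off its electronic barrier and expect to be within 1.4 kcal/mol, as for at least four in five counted steps. Here: 80.0 kcal/mol less 3.1 kcal/mol leaves 76.9 kcal/mol, against 75.4 kcal/mol computed: 1.5 kcal/mol apart, outside the margin.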